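At the reactant end of the path, with every bond still as drawn, there is one molecule, `CC1(C)C(=O)O[C@H]1C1OCCO1`, and the step carries it to two: `C[C:2]1(C)[C:7](=O)[O:4][C@H:1]1C1OCCO1>>C[C:2](C)=[C:7]=O.C1COC([CH:1]=[O:4])O1`. The step drawn here, read from left to right, is a [2+2] cycloreversion of a beta-lactone to a ketene and a carbonyl compound.

In the labelled reactant, `C[C:2]1(C)[C:7](=O)[O:4][C@H:1]1C1OCCO1`, the lactone ring has four atoms: C1, C2, C7 and O4. C7 is the carbonyl carbon of the ring. It carries an oxygen outside the ring and is bonded to O4, the ring oxygen, and this pair of atoms makes up the ester group of the lactone. On its other side O4 is joined to C1, and C2 lies between C1 and C7.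

The substituents sit on the two ring carbons other than the carbonyl carbon. C2 carries two methyl groups and has no hydrogen. C1 carries one hydrogen and a dioxolanyl group, a saturated five-membered ring of three carbons and two oxygens. That ring is attached through its carbon between the two oxygens, so the neighbour of C1 bears two oxygen atoms. C1 is the one stereocentre drawn in the reactant. C7 and O4 carry nothing beyond the atoms already named.

Two bonds break, C2-C1 and O4-C7. They stand on opposite sides of the ring and share no atom. The other two ring bonds stay, and each gains order: C2-C7 rises to a double bond, and C1-O4 rises to a double bond. All four bonds of the ring therefore change in the same step.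

The reactant falls into two pieces, each holding two of the former ring atoms. C2 and C7 end up in the ketene `C[C:2](C)=[C:7]=O`, where C2 keeps its two methyl groups and C7 keeps its outer oxygen, standing between two double bonds. C1 and O4 end up in the aldehyde `C1COC([CH:1]=[O:4])O1`, where C1 is the carbonyl carbon, O4 is its oxygen, and C1 keeps its hydrogen and the dioxolanyl group. The five-membered ring is drawn alike on both sides of the arrow. The drawings fix the two ends of the path and the bonds that differ between them.

Energies are electronic, at B3LYP-D3(BJ)/def2-SVP in the gas phase, counted from the minimum at the reactant end of the path; how far a bond has come means the share made of its change in Wiberg bond order between the path's two ends. The step has a barrier of 58.2 kcal/mol and a reaction energy of +31.7 kcal/mol. At the saddle point C2-C1 measures 2.12 Å (bond order 0.36) and O4-C7 measures 2.02 Å (bond order 0.28). On the mean the two breaking bonds have come 68% of their way at the saddle point; the 143 steps of its class computed alike show a median of 62%, eight of ten between 55% and 68%: this step lies at the upper edge of that span. Up to a reaction energy of +25.4 kcal/mol, their median, these steps make up the less uphill half, with saddle points at a median of 57%; the other half at 65%: in this class the bonds have come less far at the saddle points of the less uphill steps; this step is of the more uphill half. Its class beside two others computed alike, in the order of their median reaction energies; each gives that median and the median of how far the bonds have come at the saddle points: 233 steps of the kind a 1,3-dipolar cycloaddition of a diazo compound to an alkyne: -44.0 kcal/mol, 27%; 614 steps of the kind a hetero-Diels-Alder reaction of a diene with a heterodienophile: -15.4 kcal/mol, 43%; this step's own class, 143 steps: +25.4 kcal/mol, 62%.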